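`O=[c:7]1[o:3][c:5](-c2ccccc2Cl)[n:6][s:4]1>>O=[C:7]=[O:3].Clc1ccccc1[C:5]#[N+:6][S-:4]`

`O=[c:7]1[o:3][c:5](-c2ccncc2)[n:6][s:4]1>>O=[C:7]=[O:3].c1cc([C:5]#[N+:6][S-:4])ccn1`

Read from left to right, both reactions drawn here are of one class: each is a loss of carbon dioxide from a 1,3,4-oxathiazol-2-one to a nitrile sulfide.

The two structures differ in one group, the aryl group on C5. In the 2-chlorophenyl member this group is a benzene ring whose chlorine stands on the ring carbon next to the one bonded to C5; in the 4-pyridyl member it is a pyridine ring whose nitrogen stands across the ring from the carbon bonded to C5. The rest of each reactant is one five-membered ring, running O3, C5, N6, S4, C7 and back to O3, with a carbonyl oxygen on C7. In both members two ring bonds break, C5-O3 and S4-C7, and the drawing shows no new bond between atoms that were apart. C7-O3 rises to a double bond, and C5-N6 is drawn as a triple bond in the product. The varied group is bonded directly to C5, an atom of the breaking C5-O3 bond, and it stays there throughout. C7 departs with O3 and the carbonyl oxygen as carbon dioxide in both members. The other product keeps the chain of C5, N6 and S4 with the aryl group on C5, and carries a formal positive charge on N6 and a formal negative charge on S4: a nitrile sulfide in each member.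

No structure is optimised anew for the other kind of energy: geometries and harmonic frequencies are those of B3LYP-D3(BJ)/def2-SVP; the two barriers have one kind of zero: the reactant at its lowest located minimum; the numbers compared are barriers at B3LYP-D3(BJ)/def2-SVP in the gas phase; at 1.0 kcal/mol or less a gap counts as too close to call; the zero-point-corrected energy is the electronic energy plus the zero-point energy of the harmonic vibrations.

For the 2-chlorophenyl member the barrier in electronic energy is 31.0 kcal/mol, for the 4-pyridyl member it is 34.8 kcal/mol: the two lie 3.8 kcal/mol apart, and the 2-chlorophenyl member has the lower barrier.

In the zero-point-corrected energy the calculation gives 29.0 kcal/mol for the 2-chlorophenyl member and 32.7 kcal/mol for the 4-pyridyl member; the gap is 3.7 kcal/mol, and the lower barrier is the 2-chlorophenyl member's.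

The change from electronic energy to the zero-point-corrected energy moves the 2-chlorophenyl member's barrier by -2.0 kcal/mol and the 4-pyridyl member's by -2.1 kcal/mol; the gap, the 4-pyridyl member's barrier less the 2-chlorophenyl member's, goes from +3.8 kcal/mol to +3.7 kcal/mol: a move of 0.1 kcal/mol.

Over 189 counted pairs, made of 157 reactions of this class, a single barrier moves by a median of 2.1 kcal/mol, the gap of a pair by a median of 0.1 kcal/mol, signs left aside; eight of ten gaps keep within 0.1 kcal/mol; where the gap is called in electronic energy, in 73 pairs, the order holds in the zero-point-corrected energy in 69, turns in none and is too close to call in 4; this pair is one of those counted.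

When a further pair of the class is taken up, the gap in the zero-point-corrected energy is estimated as the gap in electronic energy, plus or minus 0.1 kcal/mol in eight cases of ten; the barriers themselves move at least twice as far: 2.1 kcal/mol in the median against 0.1 kcal/mol; these numbers are on the change of the kind of energy alone, not on how true the harmonic treatment is.

Worked on this pair: a move of 0.1 kcal/mol, within the 0.1 kcal/mol that eight of ten keep; the pair's order holds: the 2-chlorophenyl member has the lower barrier in electronic energy and in the zero-point-corrected energy.

How often such an estimate holds was counted on some computed cases of the class; for further cases it may hold less often.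

B3LYP-D3(BJ)/def2-SVP puts the electronic barriers too low: on the same geometries ωB97M-V/def2-TZVP gives 38.3 kcal/mol for the 2-chlorophenyl member and 43.1 kcal/mol for the 4-pyridyl member.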